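What bonds change in `CC(C)(C)[CH:3]=[N+:8]=[N-:7].COC(=O)[C:9]#[C:1]C(F)(F)F>>COC(=O)[C:9]1=[C:1](C(F)(F)F)[C@@H:3](C(C)(C)C)[N:8]=[N:7]1`, what is the barrier of this step in two kinds of calculation, and what is to be allowed for on a next step of its class? The step drawn here, read from left to right, is a 1,3-dipolar cycloaddition of a diazo compound to an alkyne.

Two new bonds have to be made, C3-C1 and N7-C9, and no bond breaks outright. C3-N8, a double bond in the diazo compound, drops to a single bond. C1-C9, a triple bond in the alkyne, drops to a double bond. N8-N7 is drawn as a double bond on both sides of the arrow.

The first molecule is tert-butyldiazomethane. Its carbon C3 carries one hydrogen and a tert-butyl group and is joined to the central nitrogen N8. As drawn, N8 bears the formal positive charge and the terminal nitrogen N7 bears the formal negative charge. The second molecule is an alkyne with two different ends and no hydrogen on either alkyne carbon: C9 bears a methyl ester group, joined through its carbonyl carbon, and C1 bears a trifluoromethyl group. The labels pair the ends as drawn: the diazo carbon C3 bonds to C1, the carbon with the trifluoromethyl group, and the terminal nitrogen N7 bonds to C9, the carbon with the ester group.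

New in the product is a ring of five atoms, C3, N8, N7, C9 and C1, which carries no formal charges. C3 now bears four different neighbours, hydrogen, the tert-butyl group, N8 and C1, and is a stereocentre, drawn in one configuration.

Both barriers are electronic energies in the gas phase, counted from the complex of the two partners, on geometries from B3LYP-D3(BJ)/def2-SVP. The two molecules first bind to a complex that lies 10.2 kcal/mol below them at B3LYP-D3(BJ)/def2-SVP; the saddle point lies above that complex and 1.4 kcal/mol below the separated molecules: hence the barriers here count from the complex. The depth of the complex is no sharp number here: in a double-zeta basis close partners borrow each other's basis functions, and that lowers both the complex and the transition state by a few kcal/mol against the separated molecules. This step's barrier reads 8.8 kcal/mol at B3LYP-D3(BJ)/def2-SVP and 9.7 kcal/mol at ωB97M-V/def2-TZVP, a move by +0.9 kcal/mol. Among the 248 steps of its class computed alike the median move is +1.9 kcal/mol; between +0.7 kcal/mol and +3.3 kcal/mol lie eight of ten: this step lies inside that span. A next step of this class computed alike: its barrier at B3LYP-D3(BJ)/def2-SVP plus the class's median, give or take 1.4 kcal/mol, is what to expect at ωB97M-V/def2-TZVP: it held in eight of ten or more of these steps. For this step too the sum came within the allowance: 10.7 kcal/mol, 1.0 kcal/mol from its barrier at ωB97M-V/def2-TZVP; taken as it is, the barrier at B3LYP-D3(BJ)/def2-SVP misses that at ωB97M-V/def2-TZVP by 0.9 kcal/mol; this step is one of the 248 steps counted.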